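`FC(F)(F)[C:5]([CH2:6][C@@H:8](c1ccccc1)[CH:7]=[CH2:1])=[CH2:9]`

Six atoms form the ring in which the bonds change: C1, C7, C8, C6, C5 and C9. What has to be known at the outset is what is joined to what. In the reactant `[CH2:1]=[CH:7][C@@H:8]([CH2:6][C:5](=[CH2:9])C(F)(F)F)c1ccccc1`, C8 carries the phenyl group and the vinyl group whose terminal carbon is C1. C5 carries the trifluoromethyl group and the methylene end C9, and C6 links C5 to C8. Written out with labels, the change is `FC(F)(F)[C:5]([CH2:6][C@@H:8](c1ccccc1)[CH:7]=[CH2:1])=[CH2:9]>>FC(F)(F)[C:5](=[CH2:6])[CH2:9][CH2:1]/[CH:7]=[CH:8]\c1ccccc1`. C1-C9 forms and C8-C6 breaks. C7-C8 rises to a double bond and C6-C5 rises to a double bond. C1-C7 drops to a single bond and C5-C9 drops to a single bond.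

Where, then, is the fork? The bonds give none, for all four paths make and break the same ones. The paths differ by name. The ring at the transition state is a chair or a boat, and the product is the E-alkene `C=C(CC/C=C/c1ccccc1)C(F)(F)F` or the Z-alkene `C=C(CC/C=C\c1ccccc1)C(F)(F)F`. That gives the boat Z-alkene, chair E-alkene, boat E-alkene and chair Z-alkene paths. Does the shape of the ring matter to the barrier? Does the geometry of the alkene? And what differs at the transition states themselves?

A sceptic asks for the yardstick ahead of any judgement on the atoms: the bond orders are of Wiberg's kind, in the IAO basis and the charges are IAO charges, at B3LYP-D3(BJ)/def2-SVP. Where does each saddle point stand on its path? The transition state is central in all four paths. What charge sits on the two ends of the breaking bond, C8 and C6? The calculation places -0.12 e on C8 at the transition state of the boat Z-alkene path and -0.26 e on C6. Next stand -0.11 e on C8 at the transition state of the chair E-alkene path and -0.25 e on C6. Then come -0.12 e on C8 at the transition state of the boat E-alkene path and -0.26 e on C6. The remaining pair is -0.11 e on C8 at the transition state of the chair Z-alkene path and -0.25 e on C6.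

What of the energies? Unless something else is named, an energy here is an electronic energy at ωB97M-V/def2-TZVP on geometries from B3LYP-D3(BJ)/def2-SVP in the gas phase, and a barrier is counted from the reactant at its lowest located minimum. Does the balance of the reaction differ from one product to the other? The computed values start with a reaction energy of -1.4 kcal/mol in electronic energy between the separate, relaxed molecules of the two sides at ωB97M-V/def2-TZVP//B3LYP-D3(BJ)/def2-SVP in the gas phase on the boat Z-alkene path. Next comes a reaction energy of -2.4 kcal/mol in electronic energy between the separate, relaxed molecules of the two sides at ωB97M-V/def2-TZVP//B3LYP-D3(BJ)/def2-SVP in the gas phase on the chair E-alkene path. Then there is a reaction energy of -2.4 kcal/mol in electronic energy between the separate, relaxed molecules of the two sides at ωB97M-V/def2-TZVP//B3LYP-D3(BJ)/def2-SVP in the gas phase on the boat E-alkene path. The series is complete with a reaction energy of -1.4 kcal/mol in electronic energy between the separate, relaxed molecules of the two sides at ωB97M-V/def2-TZVP//B3LYP-D3(BJ)/def2-SVP in the gas phase on the chair Z-alkene path.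

How high are the barriers from the common zero? In rising order of the barrier in electronic energy above the reactant at its lowest located minimum at ωB97M-V/def2-TZVP//B3LYP-D3(BJ)/def2-SVP in the gas phase: the chair E-alkene path, 33.7 kcal/mol; the chair Z-alkene path, 38.4 kcal/mol; the boat E-alkene path, 42.0 kcal/mol; the boat Z-alkene path, 46.2 kcal/mol. Now take the two chair paths, which differ in the alkene alone. The chair E-alkene path is favoured over the chair Z-alkene path, of the paths computed, and the barrier in electronic energy above the reactant at its lowest located minimum at ωB97M-V/def2-TZVP//B3LYP-D3(BJ)/def2-SVP in the gas phase of the chair Z-alkene path lies 4.7 kcal/mol above that of the chair E-alkene path. And the two E-alkene paths, which differ in the shape of the ring alone? The barrier in electronic energy above the reactant at its lowest located minimum at ωB97M-V/def2-TZVP//B3LYP-D3(BJ)/def2-SVP in the gas phase of the boat E-alkene path lies 8.3 kcal/mol above that of the chair E-alkene path. For the pair that differs in both names, the barrier in electronic energy above the reactant at its lowest located minimum at ωB97M-V/def2-TZVP//B3LYP-D3(BJ)/def2-SVP in the gas phase of the chair E-alkene path lies 12.5 kcal/mol below that of the boat Z-alkene path. Across all four, the calculation finds a range of 12.5 kcal/mol between the lowest and the highest value of the barrier in electronic energy above the reactant at its lowest located minimum at ωB97M-V/def2-TZVP//B3LYP-D3(BJ)/def2-SVP in the gas phase in the series.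

A barrier gives a height and says nothing of the bonds, and the bonds are what can be inspected at each saddle point. How far has the new bond come? In rising order of the share of its change in bond order that C1-C9 has made at the transition state: the boat Z-alkene path, 35%, and the boat E-alkene path, 36%, about the same; the chair E-alkene path, 42%, and the chair Z-alkene path, 42%, about the same. And the bond that breaks? In rising order of the share of its change in bond order that C8-C6 has made at the transition state: the chair E-alkene path, 50%, and the chair Z-alkene path, 51%, about the same; the boat E-alkene path, 59%, and the boat Z-alkene path, 61%, about the same. Within a single path, how do the two stand? Take the boat paths one at a time. At the transition state of the boat Z-alkene path, C1-C9 is less advanced than C8-C6. At the transition state of the boat E-alkene path, C1-C9 is less advanced than C8-C6. Does the barrier go along with the share of change that C1-C9 has made?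

Among the four paths, in every pair that differs in both, the lower barrier in electronic energy above the reactant at its lowest located minimum at ωB97M-V/def2-TZVP//B3LYP-D3(BJ)/def2-SVP in the gas phase goes with the larger share of its change in bond order that C1-C9 has made at the transition state; in two further pairs the barrier differs though that share does not.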